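`[H]/[N:2]=[C:9](\C)[C:5](N)=[CH2:4].[CH4:3]`

The ring of six reacting atoms at the saddle point, C3, H3, N2, C9, C5 and C4, belongs to the reaction `[H]/[N:2]=[C:9](\C)[C:5](N)=[CH2:4].[CH4:3]>>C/[C:9]([NH2:2])=[C:5](\N)[CH2:4][CH3:3]`. The steps classed with this one are steps that start from two molecules, taken from a public data set and computed anew; they share one pattern of bonds with it: a carbon-carbon bond forms, a hydrogen-nitrogen bond forms, a carbon-hydrogen bond breaks, a carbon-carbon single bond becomes a double bond, a carbon-carbon double bond becomes a single bond and a carbon-nitrogen double bond becomes a single bond. In the steps of one class the same bonds change and the same ones share an atom; the members have at most 9 non-hydrogen atoms.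

One molecule is an open chain in which N2 is double-bonded to C9, C9 is single-bonded to C5, and C5 is double-bonded to C4. N2 carries one hydrogen and C9 carries a methyl group. C5 carries an amino group, and C4 is a methylene end with two hydrogens. The other molecule is methane: C3 carries four hydrogens, and H3 is one of them. The C3-H3 bond breaks. C3 bonds to C4, where the new bond C4-C3 forms, and H3 bonds to N2, where the new N-H bond N2-H3 forms. C9-N2 drops to a single bond, C4-C5 drops to a single bond and C5-C9 rises to a double bond. The two molecules give one product. In it C9 bears a new amino group, made up of N2 with the former H3 on it, and C5 bears a new ethyl group, made up of C4 and C3.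

In this class two molecules meet at the saddle point; its barriers here are measured from the separated molecules, at B3LYP-D3(BJ)/def2-SVP, gas phase, on that level's own geometries and harmonic frequencies. A barrier with zero-point energy is the electronic barrier plus the change in the energy that vibrations retain at absolute zero. This step's barrier: 52.7 kcal/mol in electronic energy, 51.6 kcal/mol with zero-point energy; the correction is -1.1 kcal/mol. 48 steps of the class are counted: their median correction is -1.2 kcal/mol, and four of five run from -2.0 kcal/mol to -0.3 kcal/mol; this step's correction lies inside that range. For a further step of the class: its electronic barrier less 1.2 kcal/mol, margin 0.9 kcal/mol: enough in at least four of five counted steps. For this step the median correction gives 51.5 kcal/mol, the computed barrier 51.6 kcal/mol: a gap of 0.1 kcal/mol, inside the margin. For steps of this kind the more reliable ωB97M-V/def2-TZVP puts the electronic barrier about 7 kcal/mol higher than B3LYP-D3(BJ)/def2-SVP does, which would make it about 60 kcal/mol for this step.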